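Student: What should I look at first in this reaction, `c1c(ccc2c1[C@](C[CH:9]=[CH2:5])(OC(=O)N2)C(F)(F)F)Cl.[N+:7](#[C:8]c1ccc(cc1)F)[O-:4]>>[CH2:5]1[C@H:9]([O:4][N:7]=[C:8]1c1ccc(cc1)F)C[C@@]1(C(F)(F)F)c2cc(Cl)ccc2NC(O1)=O`?

Tutor: Begin with the groups on the reacting atoms. In the substrate, C5 is a methylene end, doubly bonded to C9. C9 carries one hydrogen and a methylene group, and that methylene group joins the ring carbon bearing the trifluoromethyl group. In the fluorophenyl nitrile oxide, C8 carries the fluorophenyl ring and is triply bonded to N7. N7 carries a formal positive charge and is bonded to O4, which carries a formal negative charge.

Now compare both sides. The product, `c12c(ccc(c1)Cl)NC(=O)O[C@]2(C[C@H:9]1[O:4][N:7]=[C:8]([CH2:5]1)c1ccc(F)cc1)C(F)(F)F`, contains a new five-membered ring holding one nitrogen and one oxygen. Two bonds form: C5-C8 and C9-O4. C5-C9 becomes single. C8-N7 is drawn triple on the left and double on the right, and N7-O4 is drawn single on both sides.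

Read left to right, the step is a cycloaddition of a nitrile oxide to a terminal alkene.

How high is the barrier, and where does the step end?

Behind both energies and geometries stands a neural network potential, OrbMol v2. The potential approximates ωB97M-V/def2-TZVPD. Geometries and energies both carry a correction from a small network taught on similar steps at the potential's target DFT level.

For the numbers ahead, bond orders (Wiberg) and charges come from GFN2-xTB. What are the lengths of the two new bonds at the saddle point, and what are their bond orders? The saddle point shows C5-C8 measuring 2.19 Å and C9-O4 at 2.26 Å. For comparison, the product has C5-C8 at 1.51 Å at the product end of the path and C9-O4 measuring 1.44 Å at the path's product end. The two new bonds at the saddle point have a C5-C8 bond order of 0.26 at the transition state and a C9-O4 bond order of 0.19.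

What about the bonds of the reactants? The computation shows a C5-C9 bond order of 1.70 in the transition state, a C8-N7 bond order of 2.07 and an N7-O4 bond order of 1.38.

Which partner gives up charge? The substrate has given up electron density at the transition state, and the fluorophenyl nitrile oxide has taken up electron density at the saddle point.

Values are gas-phase electronic energy, counted from the separated molecules.

For this step the calculation gives a barrier that comes to 11.6 kcal/mol. The two sides are separated by a -51.6 kcal/mol reaction energy between the isolated, relaxed molecules of the two sides. A single starting conformer underlies the barrier.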